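`CO[C:2](=[CH2:7])[O:4][CH2:1][C:6]#[C:8]Cc1ccccc1`

The question is what replacing the benzyl group on C8 by a phenyl group does to the barrier of this rearrangement and to its transition state. In `CO[C:2](=[CH2:7])[O:4][CH2:1][C:6]#[C:8]Cc1ccccc1` a benzyl group sits on C8, and in `CO[C:2](=[CH2:7])[O:4][CH2:1][C:6]#[C:8]c1ccccc1` a phenyl ring sits on that same atom. A methylene stands between the benzyl ring and C8, whereas the phenyl ring is bonded to C8 directly. C8 is the alkyne carbon joined by the triple bond to C6, C6 carries the methylene C1, C1 is bonded to O4, and O4 sits on C2, which bears the methylene end C7 by a double bond. The step as drawn for the benzyl member is `CO[C:2](=[CH2:7])[O:4][CH2:1][C:6]#[C:8]Cc1ccccc1>>CO[C:2]([CH2:7][C:8](Cc1ccccc1)=[C:6]=[CH2:1])=[O:4]`. C7-C8 forms and O4-C1 breaks. C6-C8 drops to a double bond, C1-C6 rises to a double bond, C2-O4 rises to a double bond, and C7-C2 drops to a single bond. The atoms C1, C6, C8, C7, C2 and O4 form a ring of six atoms at the transition state. The varied group sits directly on an atom that gains a bond.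

The forecaster pictured a polarized transition state, with positive character spread over C1, C6 and C8. The forecaster reasoned that a phenyl ring on C8 would overlap with the orbital turning into the forming bond and would delocalize that charge. A benzyl group should offer only weak inductive donation, with its ring one saturated carbon away. The forecaster argued that the phenyl member would give up some conjugation between ring and triple bond. The forecaster concluded that the phenyl member would have the lower barrier, by a margin that this loss should trim.

For the energies that follow, unless the sentence names something else, read every energy as electronic energy at ωB97M-V/def2-TZVP on geometries from B3LYP-D3(BJ)/def2-SVP in the gas phase and every barrier as measured from the minimum at the reactant end of the path. The blind forecast that the phenyl member would have the lower barrier does not hold: the barrier in electronic energy above the minimum at the reactant end of the path at ωB97M-V/def2-TZVP//B3LYP-D3(BJ)/def2-SVP in the gas phase for the phenyl member, 23.6 kcal/mol, is higher than that for the benzyl member, 21.9 kcal/mol. Concerning the margin, the blind forecast of 1.5 kcal/mol for the gap by which the phenyl member would lie below the other, both barriers taken in electronic energy above the minimum at the reactant end of the path at ωB97M-V/def2-TZVP//B3LYP-D3(BJ)/def2-SVP in the gas phase, came out 3.2 kcal/mol too large. In the calculation, the barrier in electronic energy above the minimum at the reactant end of the path at ωB97M-V/def2-TZVP//B3LYP-D3(BJ)/def2-SVP in the gas phase of the phenyl member lies 1.7 kcal/mol above that of the benzyl member.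

The bond to ask about then is C7-C8, which closes on the atom bearing the varied group. C7-C8 at the transition state of the phenyl member, 2.35 Å, is longer than that bond at the transition state of the benzyl member, 2.30 Å. The breaking bond is O4-C1. O4-C1 at the transition state of the phenyl member, 1.79 Å, is longer than that bond at the transition state of the benzyl member, 1.75 Å.

Now for how far each bond has changed: by bond order is meant the Wiberg bond order in the IAO basis, at B3LYP-D3(BJ)/def2-SVP. The two members are about the same in the share of its change in bond order that C7-C8 has made and the share of its change in bond order that O4-C1 has made, all at the transition state. Within the phenyl member, O4-C1 is further along than C7-C8 at the transition state of the phenyl member. The transition state is early in both members.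

At the allene end of the path, the benzyl member has a reaction energy of -41.1 kcal/mol in electronic energy between the minima at the two ends of the path at ωB97M-V/def2-TZVP//B3LYP-D3(BJ)/def2-SVP in the gas phase for the benzyl member. The phenyl member comes to a reaction energy of -40.1 kcal/mol in electronic energy between the minima at the two ends of the path at ωB97M-V/def2-TZVP//B3LYP-D3(BJ)/def2-SVP in the gas phase for the phenyl member.

One further pair of energies remains to be set beside the barriers above. The benzyl member has a barrier for the benzyl member of 17.2 kcal/mol in electronic energy above the minimum at the reactant end of the path at B3LYP-D3(BJ)/def2-SVP in the gas phase. The phenyl member has a barrier for the phenyl member of 18.7 kcal/mol in electronic energy above the minimum at the reactant end of the path at B3LYP-D3(BJ)/def2-SVP in the gas phase.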